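Which groups sit on the reacting atoms? A vinyl group stands at one end of the chain, and the nitrogen at the other end carries a carbon with two amino groups. The step as drawn is `C=[CH:6][NH:1][CH2:2][NH:7]C(N)N>>C=[CH:6][NH:7]C(N)N.[NH:1]=[CH2:2]`. The steps of one class all share one pattern of changing bonds between the same elements; in this step a carbon-nitrogen bond forms, two carbon-nitrogen bonds break and a carbon-nitrogen single bond becomes a double bond; the members are steps that start from one molecule, taken from a public data set and computed anew. For the class it counts which bonds change and which of them share an atom, nothing else in the molecule; no member has more than 10 non-hydrogen atoms.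

How are the reacting atoms linked in the reactant? The open chain runs from C6, the inner carbon of the vinyl group, to N1, then to C2, then to N7. C6 bears one hydrogen and its double bond to the terminal methylene carbon. N1 and N7 are secondary amine nitrogens, each with one hydrogen. C2 is a methylene carbon with a nitrogen on either side.

Which bonds change? N1-C6 breaks, and C2-N7 breaks. N7-C6 forms. C2-N1 rises to a double bond. At the saddle point C6, N1, C2 and N7 form a ring of four atoms.

What comes out of the step? Two molecules leave it: `C=[CH:6][NH:7]C(N)N`, in which N7 now bears the vinyl group in place of C2, and `[CH2:2]=[NH:1]`, methanimine, built from C2 and N1.

Gas phase, electronic energies, barriers from the minimum at the reactant end of the path; the geometries come from B3LYP-D3(BJ)/def2-SVP. The barrier of this step: 78.1 kcal/mol at B3LYP-D3(BJ)/def2-SVP; 75.5 kcal/mol at ωB97M-V/def2-TZVP; the move, -2.6 kcal/mol. Over 162 steps of the class, computed alike, that change has a median of +0.1 kcal/mol; its middle eight tenths run from -2.4 kcal/mol to +4.5 kcal/mol: this step lies under the lower end of that span. In the median the class hardly moves, by +0.1 kcal/mol: what matters is the allowance; for a next step computed alike expect the barrier at ωB97M-V/def2-TZVP within 4.4 kcal/mol of its barrier at B3LYP-D3(BJ)/def2-SVP plus the class's median: in the class itself that held for eight of ten or more of the steps. Taken as it is, this step's barrier at B3LYP-D3(BJ)/def2-SVP misses the one at ωB97M-V/def2-TZVP by 2.6 kcal/mol; the sum with the median, 78.2 kcal/mol, is 2.7 kcal/mol off, within the allowance; for this one step adding the median widens the miss; the allowance is the greater distance from the median to an end of the span, so a step past the end nearer the median may still lie within it. The 162 steps counted include this step.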